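`C[Si](C)(C)[C:6](=[O:5])[CH:7]=[C:10]=[O:9].C[C:2]#[CH:1]`

Take the structures as drawn and look at what sits on the reacting atoms. C6 carries the trimethylsilyl group and is double-bonded to the oxygen O5. C7 bears one hydrogen and joins C6 to C10, the central carbon of the ketene, which holds O9. On the alkyne you find a methyl group at C2 and a hydrogen at C1. Here is the reaction: `C[Si](C)(C)[C:6](=[O:5])[CH:7]=[C:10]=[O:9].C[C:2]#[CH:1]>>C[Si](C)(C)[c:6]1[o:5][c:2](C)[cH:1][c:10](=[O:9])[cH:7]1`.

The step drawn here, read from left to right, is a [4+2] cycloaddition of an alpha-oxoketene with an alkyne to a 4H-pyran-4-one.

Two bonds form, O5-C2 and C10-C1. Count the ring of the drawn product and you get six atoms. O5 now sits in that ring between C6 and C2, and C10 sits between C1 and C7. The methyl group stays on C2, the trimethylsilyl group stays on C6, and O9 stays on C10.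

What would you expect from these structures? The forecaster judged C10 to be strongly electrophilic and O5 to be a weak nucleophile. The forecaster reasoned that the methyl group on C2 made C1 the more nucleophilic end of the alkyne. It concluded that C10-C1 would change before O5-C2. It pictured a path in two stages, with O5 closing its bond in a second phase behind the barrier. The forecaster expected a central transition state. The forecaster reasoned that an unactivated alkyne would be a poor partner and that its triple bond would have to bend, and it expected the electrophilic ketene carbon to keep the barrier accessible.

Now let us walk the path. Throughout, energies are given in electronic energy at B3LYP-D3(BJ)/def2-SVP in the gas phase, unless something else is named, and a barrier is counted from the complex of the two partners. The charges are IAO charges and the bond orders are of Wiberg's kind, in the IAO basis.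

Keep your eye on the gaps at O5-C2 and C10-C1: at 2% of the stretch of the path in which the bonds change the electronic energy at B3LYP-D3(BJ)/def2-SVP in the gas phase is 13.0 kcal/mol above the complex of the two partners, with O5-C2 at 2.51 Å (bond order 0.03), C10-C1 at 2.45 Å (0.09).

Where does the transition state lie? The transition state lies at 30% of the stretch of the path in which the bonds change. The blind forecast that the transition state would be central does not hold: judged by how far the bond changes have come at the transition state, 22% on average (under 40% early, over 60% late), the transition state is early; the per cent of the stretch says where it lies on the way, which is another measure.

How high is that climb? The calculation gives a barrier in electronic energy above the complex of the two partners at ωB97M-V/def2-TZVP//B3LYP-D3(BJ)/def2-SVP in the gas phase that comes to 24.6 kcal/mol. Right beside it stands a barrier in electronic energy above the complex of the two partners at B3LYP-D3(BJ)/def2-SVP in the gas phase that comes to 18.6 kcal/mol. The blind forecast of 23.0 kcal/mol for the barrier in electronic energy above the complex of the two partners at B3LYP-D3(BJ)/def2-SVP in the gas phase lies 4.4 kcal/mol over the calculated value.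

Do the two bonds change together or one after the other? The blind forecast that C10-C1 would change before O5-C2 along the path holds: along the path C10-C1 changes before O5-C2. C10-C1 reaches half of its change at 41% of the stretch of the path in which the bonds change, and O5-C2 reaches half of its change at 61% of that stretch. As to the shape of the path, the blind forecast that the path would run in two stages does not hold: along the path the bonds change in one stage.

Take O5-C2 and C10-C1 again: at 52% of the stretch of the path in which the bonds change the electronic energy at B3LYP-D3(BJ)/def2-SVP in the gas phase is 9.3 kcal/mol above the complex of the two partners, with O5-C2 at 2.11 Å (bond order 0.41), C10-C1 at 1.75 Å (0.72). At 52% of that stretch the path is not yet at its end: the energy there lies 70.4 kcal/mol above the minimum at the product end of the path. The calculation finds a -61.1 kcal/mol reaction energy in electronic energy between the minima at the two ends of the path at B3LYP-D3(BJ)/def2-SVP in the gas phase.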